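On the left of `Fc1ccc([C:1]2=[CH:8][C@H:4]3O[C@@H:9]2[CH:5]=[CH:6]3)cc1>>Fc1ccc(-[c:1]2[cH:8][cH:4]o[cH:9]2)cc1.[CH:6]#[CH:5]` stands a bicycle with a para-fluorophenyl group on C1, the only substituent other than hydrogen on its carbon frame. C1 is joined by a double bond to C8, which bears one hydrogen. Next to these two stand the bridgehead carbons, C4 on the side of C8 and C9 on the side of C1; each carries one hydrogen and the bridging oxygen. C5 and C6 each bear one hydrogen and are joined by the other double bond, with C5 attached to C9 and C6 attached to C4.

Which rings does the drawing hold? The carbon frame is a six-membered ring, and one oxygen bridge spans it. That bridge also defines two five-membered rings: one holds the double bond with the fluorophenyl group, and the other holds the unsubstituted double bond.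

Which bonds must break to reach the right-hand side? C4-C6 breaks and C9-C5 breaks. These are the two links between the bridgeheads and the unsubstituted two-carbon unit, so that unit leaves as acetylene, `[CH:6]#[CH:5]`. C5-C6 rises to a triple bond.

What becomes of the atoms left behind? The five-membered ring with the oxygen stays whole and ends as the furan `Fc1ccc(-[c:1]2[cH:8][cH:4]o[cH:9]2)cc1`. C4-C8 rises to a double bond, C1-C9 rises to a double bond, and C8-C1 drops to a single bond. The fluorophenyl group stays on C1, and both bonds to the oxygen stay in place.

How high is the barrier to this change?

Each number in a solvent rests on single points at the gas-phase geometries, in electronic energy at B3LYP-D3(BJ)/def2-SVP, and is set against the gas phase; the barrier is counted from the minimum at the reactant end of the path; up to 0.5 kcal/mol counts as about the same. The calculation finds a barrier of 37.1 kcal/mol in the gas phase. The conductor-like model leaves the barrier unchanged to the tenth of a kcal/mol in acetonitrile and leaves it unchanged to the tenth of a kcal/mol in toluene: both count as about the same as in the gas phase. SMD raises the barrier by 1.1 kcal/mol in acetonitrile and raises it by 1.6 kcal/mol in toluene. The two continuum models part most for toluene: SMD gives a barrier 1.6 kcal/mol higher than the conductor-like model.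

By charge is meant the IAO charge. The labelled atoms are the carbons C1, C4, C5, C6, C8 and C9 of the bicycle as drawn; at them C4-C6 and C9-C5 break, C4-C8 and C1-C9 rise to a double bond, C5-C6 rises to a triple bond and C8-C1 drops to a single bond. The labelled atoms bear about as much charge, whatever its sign, at the transition state as at the reactant end of the path. In every 100 steps computed alike whose labelled atoms bear about as much charge, signs aside, at the transition state, acetonitrile in the conductor-like model lowers the barrier in 48, raises it in 17 and leaves it about the same in 35: this step belongs to the 35 with about the same barrier; in SMD acetonitrile raises this step's barrier.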